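For `CCOC(=O)/[CH:1]=[CH:9]/[CH2:7][B:3]1OCCO1>>CCOC(=O)[C@@H:1]([CH:9]=[CH2:7])[B:3]1OCCO1`, how high is the barrier to making B3-C1 and breaking B3-C7, and what does that barrier, computed in two ways, say about a next step of the same class?

As drawn, from left to right, this step is a 1,3-borotropic shift of an allylboron compound.

The new bond is B3-C1, and the bond that is lost is B3-C7: one bond forms and one breaks. The chain that links the two carbon ends carries the other two changes: C7-C9 rises to a double bond and C9-C1 drops to a single bond. The two molecules are isomers, and neither carries a formal charge.

The reactant is built on a chain of three carbons, C1, C9 and C7. In it, C9-C1 is a double bond, drawn trans: the ethyl ester group on C1 stands across it from C7 on C9. Each of C1 and C9 also bears one hydrogen. C7 is a methylene carbon, bonded to C9 and to boron. B3 has three neighbours: C7 and two oxygens. Those oxygens belong to a five-membered ring made of B3, the two oxygens and two methylene carbons. This ring and the ethyl ester group stand unchanged on both sides of the arrow.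

In the product, C1 is a saturated stereocentre, drawn in one configuration, and it bears a hydrogen, the ester group, B3 and C9. C7 is now a methylene end, doubly bonded to C9.

Barriers from the reactant at its lowest located minimum, in electronic energy, in the gas phase, on geometries optimised at B3LYP-D3(BJ)/def2-SVP.

+1.7 kcal/mol: by so much this step's barrier moves from M06-2X/def2-TZVP, 37.6 kcal/mol, to ωB97M-V/def2-TZVP, 39.3 kcal/mol.

The 131 steps of its class computed alike show +1.5 kcal/mol in the median for that change, eight of ten between +1.2 kcal/mol and +1.8 kcal/mol: this step lies inside that span.

What to allow for on a next step of this class computed alike: 0.3 kcal/mol around the barrier at M06-2X/def2-TZVP with the class's median added, as in eight of ten or more of these steps.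

This step's own sum, 39.1 kcal/mol, misses its barrier at ωB97M-V/def2-TZVP by 0.2 kcal/mol: within the allowance; without the median added the miss is 1.7 kcal/mol; this step is one of the 131 steps counted.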